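Look at the reacting atoms in `CC(=O)Oc1ccc([C:4]#[N+:7][S-:2])cc1.N#C[C:9]#[C:5]C#N>>CC(=O)Oc1ccc(-[c:4]2[n:7][s:2][c:5](C#N)[c:9]2C#N)cc1` and read off what sits on each of them. As drawn, from left to right, this step is a 1,3-dipolar cycloaddition of a nitrile sulfide to an alkyne.

What is the molecule on the left? `CC(=O)Oc1ccc([C:4]#[N+:7][S-:2])cc1` is a benzene ring with two groups para to each other: an acetate ester group, joined to the ring through its oxygen, and the three-atom chain of C4, N7 and S2. C4 is bonded to the benzene ring and carries a triple bond to N7. N7 bears the formal positive charge. S2 stands at the end of the chain, bears the formal negative charge and has N7 as its one neighbour.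

And the molecule on the right? `N#C[C:9]#[C:5]C#N` is a chain of four carbons with a nitrogen at each end. C9 and C5 are joined by a triple bond, and each of them carries one cyano group and no hydrogen. The two ends of that triple bond bear the same group, so S2 joined to either end gives the same product as drawn.

Which bonds change? Two bonds form: C4-C9 and S2-C5. So C4 and S2, the two ends of the three-atom chain, each take one alkyne carbon. C4-N7 and C9-C5, each triple as drawn in the reactants, become ring bonds. Nothing leaves: every atom of both molecules stands in the product.

That product, `CC(=O)Oc1ccc(-[c:4]2[n:7][s:2][c:5](C#N)[c:9]2C#N)cc1`, has one new five-membered ring of C4, N7, S2, C5 and C9. C4 now bears the benzene ring, C5 and C9 each bear their cyano group, and N7 and S2 carry no formal charge.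

On geometries from B3LYP-D3(BJ)/def2-SVP throughout: electronic energies in the gas phase, with barriers from the complex of the two partners. The two molecules first bind to a complex that lies 7.9 kcal/mol below them at B3LYP-D3(BJ)/def2-SVP; from the separated molecules the saddle point stands at 1.1 kcal/mol: the barriers here count from the complex, where the climb starts. One caution: in a basis of this size each partner borrows the other's basis functions once the two are close, which lowers the complex and the transition state by a few kcal/mol against the separated molecules (basis-set superposition). At B3LYP-D3(BJ)/def2-SVP this step's barrier is 9.0 kcal/mol, at B3LYP-D3(BJ)/def2-TZVP 8.5 kcal/mol: a move by -0.5 kcal/mol. For that change the class's median is +0.5 kcal/mol over 363 steps computed alike; eight of ten lie between -0.4 kcal/mol and +1.0 kcal/mol; this step lies under the lower end of that span. Between B3LYP-D3(BJ)/def2-SVP and B3LYP-D3(BJ)/def2-TZVP the class's median move is small, +0.5 kcal/mol: on a next step of this class computed alike it is the allowance that counts: 0.9 kcal/mol around the barrier at B3LYP-D3(BJ)/def2-SVP with the median added, as in eight of ten or more of these steps. For this step the sum did not come within the allowance: 9.5 kcal/mol, 1.0 kcal/mol from its barrier at B3LYP-D3(BJ)/def2-TZVP; taken as it is, the barrier at B3LYP-D3(BJ)/def2-SVP misses that at B3LYP-D3(BJ)/def2-TZVP by 0.5 kcal/mol; this step is itself among the 363 steps counted.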